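Let us start with what sits where on the board. One molecule is `C[CH2:9][C:1](C)(C)[NH2:7]`. Its C1 carries four groups: two methyl groups, an ethyl group joined through its methylene carbon C9, and the amino nitrogen N7. C1 has no hydrogen of its own, and the hydrogen we follow, H7, is one of the two on N7. The other molecule is `N=[C:6]=[CH2:5]`, with three heavy atoms: C6 stands in the middle, with a double bond to a nitrogen on one side and a double bond to the methylene end C5 on the other.

Now we write the step as drawn: `C[CH2:9][C:1](C)(C)[NH2:7].N=[C:6]=[CH2:5]>>[H]/N=[C:6](/[CH3:5])[CH2:9]C.C[C:1](C)=[NH:7]`. Reading the labels across the arrow, C9 ends up on C6 and H7 ends up on C5, so C5 is now a methyl group on C6. What remains of the first molecule is `C[C:1](C)=[NH:7]`, with C1 holding its two methyl groups and a double bond to N7. Two bonds form, C5-H7 and C9-C6, and two break, N7-H7 and C9-C1. C1-N7 rises to a double bond, and C5-C6 drops to a single bond. The reacting atoms H7, N7, C1, C9, C6 and C5 make a ring of six atoms at the transition state.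

What would one expect from these drawings alone? The forecaster reasoned that a carbon fragment should migrate less easily than hydrogen in a cyclic transfer. It reasoned that C9 would have to hold partial bonds to C1 and C6 at once. The forecaster judged C9-C1 to be a strong, unactivated single bond. It expected nothing at C9 to stabilise an incipient radical or cation. The forecaster concluded that the carbon transfer would be the costly part and would carry the barrier. The hydrogen transfer should be the easy part. The forecaster expected N7-H7 to change before C5-H7. The polarisation from that hydrogen motion should then drive the exchange at C9. The path should therefore run in two stages. The transition state should be late, with the carbon migration as its main event.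

Now we leave the drawings and go to the calculation. The level is B3LYP-D3(BJ)/def2-SVP in the gas phase and the energies are given in electronic energy, unless something else is named; a barrier is counted from the complex of the two partners. Bond orders are Wiberg bond orders in the IAO basis.

We walk from the reactant end toward the product end, and the stretch that interests us is the part of the path where the four bonds on our list change. Where along that stretch is the saddle point? The transition state lies at 48% of the stretch of the path in which the bonds change. The blind forecast that the transition state would be late does not hold: judged by how far the bond changes have come, the transition state is early.

How high is it? The calculation gives a barrier in electronic energy above the complex of the two partners at B3LYP-D3(BJ)/def2-SVP in the gas phase that comes to 71.3 kcal/mol. Beside it stands a barrier in electronic energy above the complex of the two partners at ωB97M-V/def2-TZVP//B3LYP-D3(BJ)/def2-SVP in the gas phase that comes to 82.0 kcal/mol. The blind forecast of 45.0 kcal/mol for the barrier in electronic energy above the complex of the two partners at B3LYP-D3(BJ)/def2-SVP in the gas phase lies 26.3 kcal/mol under the calculated value.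

What does the molecule look like up there? Let us put the four distances and their bond orders on the board, right next to the saddle point. 49% into the stretch of the path in which the bonds change, the electronic energy at B3LYP-D3(BJ)/def2-SVP in the gas phase stands at 71.2 kcal/mol above the complex of the two partners; C5-H7 is 1.92 Å long (bond order 0.11), C9-C6 is 2.09 Å long (0.45), N7-H7 is 1.06 Å long (0.77), C9-C1 is 2.42 Å long (0.32). For the two bonds at C9, at the transition state, C9-C6 is less advanced than C9-C1. Turning to H7 between its two atoms, at the transition state, N7-H7 and C5-H7 are about equally far along.

Do the bonds change together or one after the other? For that we need one mark per bond along the stretch. We take the two carbon bonds: C9-C1 is half changed at 39% of the stretch of the path in which the bonds change, and C9-C6 is half changed at 52% of that stretch. Then come the two bonds to H7: N7-H7 is half changed at 75% of that stretch, and C5-H7 is half changed at 77% of that stretch. The blind forecast that N7-H7 would change before C5-H7 along the path does not hold: along the path N7-H7 and C5-H7 change together. Between the heavy atoms and the hydrogen, along the path N7-H7 lags behind C9-C1, and along the path N7-H7 lags behind C9-C6. The blind forecast that the hydrogen would move first and then drive the exchange at C9 therefore does not hold. On the course of the whole profile, the blind forecast that the path would run in two stages does not hold: the path runs in one stage.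

We move on down the stretch. Where does the migrating hydrogen stand now, and where the ethyl carbon? 98% into the stretch of the path in which the bonds change, the electronic energy at B3LYP-D3(BJ)/def2-SVP in the gas phase stands at 4.5 kcal/mol above the complex of the two partners; C5-H7 is 1.11 Å long (bond order 0.85), C9-C6 is 1.64 Å long (0.95), N7-H7 is 1.79 Å long (0.08), C9-C1 is 2.73 Å long (0.01). The point at 98% of that stretch is not the path's end: its energy stands 27.1 kcal/mol above the minimum at the product end of the path. The calculation gives a -22.6 kcal/mol reaction energy in electronic energy between the minima at the two ends of the path at B3LYP-D3(BJ)/def2-SVP in the gas phase.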